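`CO[C:3]1=[CH:8][CH:4]=[CH:9][C@@H:7]1[SiH3:1]>>CO[C@@:3]1([SiH3:1])[CH:8]=[CH:4][CH:9]=[CH:7]1`

`c1ccc(C[C:3]2=[CH:8][CH:4]=[CH:9][C@@H:7]2[SiH3:1])cc1>>c1ccc(C[C@:3]2([SiH3:1])[CH:7]=[CH:9][CH:4]=[CH:8]2)cc1`

As drawn, from left to right, either reaction is a [1,5]-sigmatropic shift of a silyl group around a cyclopentadiene ring.

The single change between the two structures stands on C3: the methoxy member carries a methoxy group there, joined through oxygen, and the benzyl member a benzyl group, joined through its methylene carbon. Each reactant is a five-membered carbon ring with one saturated ring carbon. The ring runs C3, C8, C4, C9, C7 and back to C3. C7 is the saturated position; it bears the silyl group through Si1 and one hydrogen. C3-C8 and C4-C9 are the double bonds as drawn, and C8-C4 joins them. In both members Si1-C3 forms and Si1-C7 breaks, so the silyl group passes to the neighbouring ring carbon. In the same step C3-C8 drops to a single bond, C4-C9 drops to a single bond, C7-C9 rises to a double bond and C8-C4 rises to a double bond. The varied group sits directly on the atom that takes up the new bond to silicon, and that atom is adjacent to C7, the atom that gives up its bond to silicon. In each product C3 is the saturated ring carbon, holding both the silyl group and the varied group, and C7 carries one hydrogen.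

Electronic energy and the level B3LYP-D3(BJ)/def2-SVP apply to every barrier here; the zero of both barriers is the reactant at its lowest located minimum; gaps of 1.0 kcal/mol or less are left uncalled; each structure is the one optimised in the gas phase, with the solvent model added by a single-point calculation. In the gas phase the barrier is 20.9 kcal/mol for the methoxy member and 15.7 kcal/mol for the benzyl member, a gap of 5.2 kcal/mol with the benzyl member as the lower. The methoxy member's barrier stands at 20.9 kcal/mol and the benzyl member's at 15.6 kcal/mol in a conductor-like polarizable continuum model of acetonitrile; between the two lies a gap of 5.3 kcal/mol, the benzyl member being the lower. The change from the gas phase to the conductor-like model of acetonitrile moves the methoxy member's barrier by 0.0 kcal/mol and the benzyl member's by -0.1 kcal/mol; the gap between the two, counted as the benzyl member's barrier less the methoxy member's, changes from -5.2 kcal/mol to -5.3 kcal/mol, by 0.1 kcal/mol. For the 132 pairs counted in this class, which 107 reactions make up, 0.1 kcal/mol is the median size of a barrier's move and 0.2 kcal/mol that of a gap's; eight of ten gaps move by 0.5 kcal/mol or less; where the gap is called in the gas phase, in 98 pairs, the order holds in the conductor-like model of acetonitrile in 95, turns in none and is too close to call in 3; this pair is among those counted. As for a further pair of this class, the gap in the gas phase stands for the gap in the conductor-like model of acetonitrile, give or take 0.5 kcal/mol in eight cases of ten; the barriers themselves move no further in this class: 0.1 kcal/mol in the median against 0.2 kcal/mol; these numbers are on the change of medium alone, not on how true the continuum model is. With 0.1 kcal/mol, the move of this pair's gap lies within the allowance of 0.5 kcal/mol; and the order stands: the lower barrier is the benzyl member's in the gas phase and in the conductor-like model of acetonitrile.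

How often such an estimate holds was counted on some computed cases of the class; for further cases it may hold less often.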